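Notes on one step, from the structures: `C(c1cc(O)c2c(c1)cccc2)[N:9](CCCC)CCC1CCCCCC1.[CH3:4][Cl:7]>>CCCC[N@@+:9](CCC1CCCCCC1)(Cc1cc(O)c2ccccc2c1)[CH3:4].[Cl-:7]`. On N9 of the substrate sit three carbon groups: a butyl chain, an ethyl chain carrying a ring, and a methylene group joined to a naphthalene ring system with a hydroxyl group on it. The ring on the ethyl chain has seven carbons. C4 of the chloromethane carries three hydrogens and Cl7. In the product N9 holds four carbon groups and a formal positive charge, and Cl7 is a lone chloride anion. So N9-C4 forms and C4-Cl7 breaks.

The step is an SN2 attack on an alkyl halide by a tertiary amine.

What I want pinned down for later: how high is the barrier of this one saddle point, and what number do I get when I change the kind of energy or the place where the count begins?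

Convention for these notes: gas-phase electronic energy is meant, counted from the separated molecules, except where stated. The origin of structures and energies is the neural network potential OrbMol v2. Here the calculation places the step at a barrier of 25.3 kcal/mol above the separated molecules, in electronic energy. The path was followed from a single initial conformer.

Next, the kind of energy. The treatment after Grimme gives each vibration an entropy between that of a harmonic oscillator and that of a free rotor, closer to the rotor the softer the vibration, with zero-point energy and enthalpy left harmonic. Swapping kinds on this saddle point, free energy (1 atm, 298 K, low modes after Grimme) in place of electronic energy raises the barrier counted from the separated molecules by 14.4 kcal/mol. The step then carries a barrier of 39.7 kcal/mol above the separate molecules, in free energy.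

Where does the count begin? Two partners can be taken apart or taken as one bound minimum on the reactant side. The electronic barrier is 7.9 kcal/mol higher from the two partners' complex than from the isolated molecules. That second zero gives the step a barrier of 33.2 kcal/mol above the two partners' complex, in electronic energy. Beside it goes a barrier of 35.6 kcal/mol above the two partners' complex, in free energy. The potential was fitted to ωB97M-V in def2-TZVPD.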